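The thing to look at first is what hangs on the reacting carbons in this drawing: `FC(F)(F)C(F)(F)[C:7]([CH2:3][CH2:2][CH:9]=[CH2:6])=[CH2:4]>>FC(F)(F)C(F)(F)[C:7](=[CH2:3])[CH2:4][CH2:6][CH:9]=[CH2:2]`. C7 carries the pentafluoroethyl group, which is a difluoromethylene carbon bonded to C7 with a trifluoromethyl group on its outer end, so five fluorines sit on the two carbons next to C7. C7 has no hydrogen and is the one reacting carbon with a substituent. C4 and C6 are the bare methylene ends of the two alkenes. C3 and C2 are the two methylene groups of the chain that links those alkenes. C9 is an alkene carbon with one hydrogen on it.

As drawn, from left to right, this step is a Cope rearrangement.

Walk along the reactant, `C=CCCC(=C)C(F)(F)C(F)(F)F`, one atom at a time. C4 is double-bonded to C7, C7 is joined to C3, C3 to C2, C2 to C9, and C9 is double-bonded to C6. That line of six carbons holds everything that happens in this step. C2-C3 breaks, and that cuts the link between the two methylene groups of the chain. C6-C4 forms, and that joins the two methylene ends of the alkenes. C9-C2 rises to a double bond, and C3-C7 rises to a double bond. C6-C9 drops to a single bond, and C7-C4 drops to a single bond.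

Now read the product, `C=CCCC(=C)C(F)(F)C(F)(F)F`. C7 keeps the pentafluoroethyl group, and its double bond goes to C3. C4 is a methylene group of the chain, bonded to C7 and to C6. C6 is bonded to C9, and C9 is double-bonded to C2, which is the methylene end of the alkene. Take the labels away and both sides of the arrow are the same structure. The carbons have swapped roles: C3 stands where C4 stood, C4 where C3 stood, C2 where C6 stood and C6 where C2 stood, while C7 and C9 keep their places. The carbon-fluorine bonds stay as drawn on both sides. At the saddle point the reacting atoms form a ring of six atoms, in a boat shape.

At B3LYP-D3(BJ)/def2-SVP in the gas phase: electronic energies, counted from the minimum at the reactant end of the path; a bond's progress is the share made of its change in Wiberg bond order between the path's two ends. This step's barrier is 37.2 kcal/mol and its reaction energy -0.5 kcal/mol. At the saddle point C6-C4 measures 2.17 Å (bond order 0.42) and C2-C3 measures 2.19 Å (bond order 0.41). At the saddle point the two forming and breaking bonds have come 51% of their way on the mean; its class, 509 steps computed alike, has a median of 49%, with eight of ten from 47% to 53%: this step lies inside that span. Up to a reaction energy of -2.0 kcal/mol, their median, these steps make up the half with the lower reaction energies, with saddle points at a median of 48%; the other half at 50%: in this class the bonds have come less far at the saddle points of the steps with the lower reaction energies; this step is of the half with the higher reaction energies. Its class beside two others computed alike, in the order of their median reaction energies; each gives that median and the median of how far the bonds have come at the saddle points: a 1,3-dipolar cycloaddition of a nitrile ylide to an alkyne, 46 steps: -91.5 kcal/mol, 16%; a Wolff rearrangement, 90 steps: -23.2 kcal/mol, 40%; this step's class, 509 steps: -2.0 kcal/mol, 49%. Within 4 points of the median of this step's class: there lie eight of ten or more of its steps, and so much a next step of the class has to allow for; less far the lower that next step's reaction energy. At the more reliable ωB97M-V/def2-TZVP the median reaction energy for the Wolff rearrangement would be about -33 kcal/mol in place of -23.2 kcal/mol.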